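`C[c:1]1[n:8][o:2][c:9](=O)[o:7]1`

Two bonds have to break: O2-C9 and C1-O7. No new bond forms. The starting molecule `C[c:1]1[n:8][o:2][c:9](=O)[o:7]1` is a five-membered ring in which C1 carries a methyl group, N8 joins C1 to O2, and C9 stands between O2 and O7 with a further oxygen outside the ring.

What is left when the two bonds are gone? C9 keeps O7 and its outer oxygen and leaves as `O=[C:9]=[O:7]`. C1, N8 and O2 stay in one chain with the methyl group and give `C[C:1]#[N+:8][O-:2]`. In the drawn products C1 and N8 share a triple bond, N8 has a positive formal charge and O2 a negative one. The whole step reads `C[c:1]1[n:8][o:2][c:9](=O)[o:7]1>>C[C:1]#[N+:8][O-:2].O=[C:9]=[O:7]`.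

Which atoms take part at the saddle point? C1, N8, O2, C9 and O7, and there the reacting atoms form a ring of five atoms. The saddle point and the minima on both sides of it were optimised at B3LYP-D3(BJ)/def2-SVP in the gas phase; each other level is a single point on those structures.

How is an energy to be read in what comes next? The convention is this: unless something else is named, an energy here is an electronic energy at B3LYP-D3(BJ)/def2-SVP in the gas phase, and a barrier is counted from the minimum at the reactant end of the path.

How much of the barrier belongs to the dispersion term? In the calculation, at B3LYP-D3(BJ)/def2-SVP, in electronic energy, the D3(BJ) dispersion term moves the barrier, counted from the minimum at the reactant end of the path, by 0.1 kcal/mol, which counts as about the same.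

What does a change of level do to the barrier of this one saddle point? Two further levels are at hand. For the one, in electronic energy in the gas phase, the change from B3LYP-D3(BJ)/def2-SVP to M06-2X/def2-TZVP//B3LYP-D3(BJ)/def2-SVP raises the barrier, counted from the minimum at the reactant end of the path, by 7.6 kcal/mol.

And for the other? Here, in electronic energy in the gas phase, the change from B3LYP-D3(BJ)/def2-SVP to ωB97M-V/def2-TZVP//B3LYP-D3(BJ)/def2-SVP raises the barrier, counted from the minimum at the reactant end of the path, by 6.4 kcal/mol.

How high is the barrier itself at each level? With the shifts told, the values can be set side by side in the same order: the barrier in electronic energy above the minimum at the reactant end of the path in the gas phase, always with the saddle point and the minima on both sides as optimised at B3LYP-D3(BJ)/def2-SVP, comes to 45.0 kcal/mol at B3LYP-D3(BJ)/def2-SVP, 45.1 kcal/mol at B3LYP/def2-SVP, 52.6 kcal/mol at M06-2X/def2-TZVP and 51.4 kcal/mol at ωB97M-V/def2-TZVP.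

Where does the product end of the path lie against the reactant end? The geometry's own level yields a reaction energy of 14.1 kcal/mol in electronic energy between the minima at the two ends of the path at B3LYP-D3(BJ)/def2-SVP in the gas phase. With the dispersion term left out, the computed value is a reaction energy of 12.8 kcal/mol in electronic energy between the minima at the two ends of the path at B3LYP/def2-SVP//B3LYP-D3(BJ)/def2-SVP in the gas phase. The next single point comes to a reaction energy of 19.3 kcal/mol in electronic energy between the minima at the two ends of the path at M06-2X/def2-TZVP//B3LYP-D3(BJ)/def2-SVP in the gas phase. The remaining level has a reaction energy of 21.8 kcal/mol in electronic energy between the minima at the two ends of the path at ωB97M-V/def2-TZVP//B3LYP-D3(BJ)/def2-SVP in the gas phase.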